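The ring of atoms in which the bonds change is what I look for in this reaction: `COC(=O)C[N+:2](=[CH2:3])[O-:8].C[C:6]([N+](=O)[O-])=[CH2:1]>>COC(=O)C[N:2]1[CH2:3][C@:6](C)([N+](=O)[O-])[CH2:1][O:8]1`. At the transition state that ring has five atoms, C3, N2 and O8 from one molecule and C6 and C1 from the other, and the transition state is endo.

Take the two reactants one at a time. The nitrone `[CH2:3]=[N+:2]([O-:8])CC(=O)OC` brings three of the ring atoms: C3 is a methylene carbon double-bonded to N2, N2 carries the formal positive charge, and O8, single-bonded to N2, carries the formal negative charge. The remaining substituent on N2 is a methylene group holding the methyl ester, and that ester stays as drawn on both sides of the arrow. The alkene `[CH2:1]=[C:6](C)[N+](=O)[O-]` brings two carbons: C1 is an unsubstituted methylene end, and C6 bears a methyl group and a nitro group. The nitro group also stays as drawn.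

Now connect the ends. The labels pair C3 with C6 and O8 with C1, so the oxygen goes to the methylene end of the alkene and the nitrone carbon goes to the substituted alkene carbon. Two bonds form, C3-C6 and O8-C1, in the same step. Reading the product `COC(=O)C[N:2]1[CH2:3][C@:6](C)([N+](=O)[O-])[CH2:1][O:8]1` around its ring gives N2, C3, C6, C1, O8 and back to N2: five members, with the nitrogen and the oxygen still joined to each other. C6 now holds four different groups, the methyl, the nitro, C3 and C1, and the product is drawn as one configuration at that carbon. The formal charges on N2 and O8 are gone in the product.

Energies are electronic, at B3LYP-D3(BJ)/def2-SVP; the barrier is counted from the complex of the two partners; each number in a solvent rests on single points at the gas-phase geometries and is set against the gas phase; 0.5 kcal/mol or less counts as about the same. The calculation gives this step a barrier of 10.2 kcal/mol in the gas phase. The conductor-like model raises the barrier by 0.5 kcal/mol in acetonitrile and raises it by 0.3 kcal/mol in toluene: both count as about the same as in the gas phase. SMD lowers the barrier by 0.1 kcal/mol in acetonitrile and leaves it unchanged to the tenth of a kcal/mol in toluene: both count as about the same as in the gas phase. The two continuum models part most for acetonitrile: SMD gives a barrier 0.6 kcal/mol lower than the conductor-like model. By charge is meant the IAO charge. The labelled atoms are C3, N2 and O8 of the nitrone and C6 and C1 of the alkene: C3-C6 and O8-C1 form, and C3-N2 and C6-C1 each drop to a single bond. Signs aside, the labelled atoms bear 0.41 e less charge at the transition state than at the reactant end of the path. In every 100 steps computed alike whose labelled atoms bear over 0.10 e less charge, signs aside, at the transition state, acetonitrile in the conductor-like model lowers the barrier in 31, raises it in 33 and leaves it about the same in 36: this step belongs to the 36 with about the same barrier; in SMD acetonitrile leaves this step's barrier about the same.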